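The forecaster thought at once of a shift of the nitroso group from carbon to oxygen. I keep that thought and go to the drawing myself. The reactant is `O=[N:8][CH2:2][CH:1]=[O:9]`. The product is `O=[N:8][O:9][CH:1]=[CH2:2]`. N8 sits on the methylene carbon C2. C2 is joined to C1, and C1 carries the carbonyl oxygen O9. In the product N8 sits on O9. That fixes the changes. C2-N8 breaks. N8-O9 forms. C2-C1 rises to a double bond. C1-O9 drops to a single bond. The reacting atoms are C2, C1, O9 and N8, and at the transition state they form a ring of four atoms.

Now the forecast, which came from the structures alone. The forecaster reasoned that the lone pair on the migrating nitrogen could point at the oxygen while the old bond is still partly there. It reasoned that the growing double bond along the carbon chain should help the electrons move. The forecaster argued that the small ring and the long stretch of the old bond should still cost a good deal of energy, so it expected a barrier that is not crossed with ease at room temperature. On the position, the forecaster judged the two single bonds to be alike in strength and in resting length. It thought the energy change of the reaction would be small. The saddle point should therefore lie in the middle of the path, in the forecaster's view. On the lengths, the forecaster expected both partial bonds to be stretched to like extents. It expected the breaking bond to be the longer of the two, since it thought that bond would have to stretch before the lone pair could reach the oxygen.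

That is all of the forecast. I turn to the calculation and start with the geometry. I need resting values to set the stretch against. The optimised reactant has C2-N8 measuring 1.49 Å at the reactant end of the path. The optimised product has N8-O9 measuring 1.47 Å at the product end of the path. Now the saddle point. The new bond comes up as N8-O9 measuring 2.04 Å at the transition state. On that distance, the forecast of 1.85 Å for N8-O9 was 0.19 Å too short. The old bond is next, and the saddle point has C2-N8 measuring 2.27 Å. The forecast of 1.95 Å for C2-N8 was 0.32 Å too short.

What moves along the reaction coordinate? The saddle point carries a single imaginary frequency of 247i cm-1. In that motion, of the stretching of the two forming and breaking bonds in the imaginary mode, N8-O9 makes up 46%, and of the stretching of the two forming and breaking bonds in the imaginary mode, C2-N8 makes up 54%.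

Lengths are one gauge. Bond orders are another, and I need a convention for them: by bond order is meant the Wiberg bond order in the IAO basis, by charge the IAO charge, at B3LYP-D3(BJ)/def2-SVP. The ring at the saddle point shows N8-O9 with a bond order of 0.37 at the transition state and C2-N8 with a bond order of 0.40. The two bonds of the chain stand as C2-C1 with a bond order of 1.37 and C1-O9 with a bond order of 1.51. How far has each of the migrating bonds come? By this count N8-O9 has made 39% of its change in bond order, and C2-N8 has made 61% of its change in bond order. Further, on average the two forming and breaking bonds stand at 50% of their change in bond order. The same analysis yields a synchronicity of 0.77 at the transition state. As for the course of the path, the path has a single stage. Where the saddle point lies along it: the blind forecast that the transition state would be central holds: the saddle point is central.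

The charges get a quick look, atom by atom, reactant beside saddle point. N8 goes from a charge of 0.09 e on N8 at the reactant end of the path to a charge of 0.23 e on N8 at the transition state. C2 goes from a charge of -0.23 e on C2 at the reactant end of the path to a charge of -0.37 e on C2 at the transition state. O9 goes from a charge of -0.34 e on O9 at the reactant end of the path to a charge of -0.40 e on O9 at the transition state.

Energy is left. I fix the convention before any value: barriers are counted from the minimum at the reactant end of the path; unless something else is named they are given in electronic energy, in the gas phase, at M06-2X/def2-TZVP//B3LYP-D3(BJ)/def2-SVP. I take the two ends, and the calculation finds a reaction energy of 12.0 kcal/mol in electronic energy between the minima at the two ends of the path at M06-2X/def2-TZVP//B3LYP-D3(BJ)/def2-SVP in the gas phase. At this level the reaction lies further uphill than the forecaster's guess of a small energy change suggested. Then the climb. One functional yields a barrier in electronic energy above the minimum at the reactant end of the path at B3LYP-D3(BJ)/def2-SVP in the gas phase that comes to 22.9 kcal/mol. A second one has a barrier in electronic energy above the minimum at the reactant end of the path at ωB97M-V/def2-TZVP//B3LYP-D3(BJ)/def2-SVP in the gas phase that comes to 32.1 kcal/mol. The third value is the one I commit to, a barrier in electronic energy above the minimum at the reactant end of the path at M06-2X/def2-TZVP//B3LYP-D3(BJ)/def2-SVP in the gas phase that comes to 34.1 kcal/mol. Against this value, the blind forecast of 33.0 kcal/mol for the barrier in electronic energy above the minimum at the reactant end of the path at M06-2X/def2-TZVP//B3LYP-D3(BJ)/def2-SVP in the gas phase was 1.1 kcal/mol too low, which counts as a hit.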